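On `COC(=O)[c:6]1c(=O)o[cH:3][cH:5][cH:9]1` the carbon C6 carries a methyl ester group and has the ring carbonyl carbon as a neighbour, while C3 carries one hydrogen and is bonded to the ring oxygen. On `C/[CH:1]=[CH:7]/C(F)(F)F` the alkene carbons each carry one hydrogen, C1 has a methyl group and C7 a trifluoromethyl group, and these two groups stand trans across C1-C7. The product side is `COC(=O)[C@@:6]12C(=O)O[C@@H:3]([CH:5]=[CH:9]1)[C@H:7](C(F)(F)F)[C@H:1]2C`. The step drawn here, read from left to right, is a Diels-Alder reaction of a 2-pyrone with an alkene.

The first molecule is a six-membered ring of five carbons and one oxygen, a cyclic ester with the ring carbonyl carbon between C6 and the ring oxygen; C9 and C5 link C6 to C3 along the other side. The second is an open-chain alkene of four carbons, with three fluorines on one end carbon. The product is a single molecule holding all the atoms of both. Two new bonds join the partners: C6-C1 forms and C3-C7 forms. C6 is then bonded to the ester carbon, the ring carbonyl carbon, C9 and C1; C3 is bonded to the ring oxygen, C5, C7 and its hydrogen. C1-C7 drops to a single bond. In the pyrone ring, C6-C9 drops to a single bond, C5-C3 drops to a single bond, and C9-C5 rises to a double bond, the one carbon-carbon double bond of the product. C6, C1, C7, C3, C5 and C9 make up a new six-membered carbon ring, and the ring carbonyl carbon and the ring oxygen span it from C6 to C3 as a bridge of two atoms. In the drawing, C6, C3, C7 and C1 each have a stated configuration.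

The geometries come from B3LYP-D3(BJ)/def2-SVP and stay the same at both levels; reaction energies are differences between the separate, relaxed molecules of the two sides; the comparison is of electronic energies in the gas phase. The reaction energy of this step is -26.7 kcal/mol at B3LYP-D3(BJ)/def2-SVP, -31.5 kcal/mol at ωB97M-V/def2-TZVP; that is a shift of -4.8 kcal/mol. Over 317 counted steps of this class, the shift has a median of -5.2 kcal/mol, eight of ten from -6.4 kcal/mol to -4.2 kcal/mol; among those counted, this step lies inside that span. With a further step of this class in hand, the class's rule gives its reaction energy at ωB97M-V/def2-TZVP as the one at B3LYP-D3(BJ)/def2-SVP less 5.2 kcal/mol, allowing 1.2 kcal/mol (how far the span above reaches from its median); that margin is on the change of level alone. For this step the rule yields -26.7 kcal/mol less 5.2 kcal/mol, that is -31.9 kcal/mol, where ωB97M-V/def2-TZVP gives -31.5 kcal/mol, 0.4 kcal/mol away, inside the margin.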